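Notes to self on the nitrone step. The forecaster got the structures, the bonds that change, the level, the medium and the question, and it saw no number from the calculation. No energy and no length reached it. Here is what it was looking at: `CC[N+:5](=[CH2:1])[O-:7].O=C[CH:6]=[CH2:2]>>CC[N:5]1[CH2:1][CH2:2][C@H:6](C=O)[O:7]1`.

The step drawn here, read from left to right, is a 1,3-dipolar cycloaddition of a nitrone to an alkene.

Partner A is `[CH2:1]=[N+:5]([O-:7])CC`, which bears C1, N5 and O7, and partner B is `[CH2:2]=[CH:6]C=O`, which bears C2 and C6.

Reading the drawing atom by atom, as it could. In partner A, C1 is a bare methylene end double-bonded to N5, N5 carries the ethyl group and the formal positive charge, and O7 is bonded to N5 and carries the formal negative charge. In partner B, C2 is the terminal methylene carbon, double-bonded to C6, and C6 carries the formyl group. Two bonds form, C1-C2 and O7-C6. C1-N5 drops to a single bond, and C2-C6 drops to a single bond. The product is a ring of five atoms, N5, C1, C2, C6 and O7, with the ethyl group on N5 and the formyl group on C6. The transition state on this path is exo, with formyl as the reference group, and has the formyl carbonyl turned s-cis to the reacting C2-C6 double bond.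

Now the forecaster's line of thought. The forecaster reasoned that the aldehyde group would polarize the alkene and leave C2 electron poor. The forecaster mistook C1 for the electron-rich end of the dipole, which in a nitrone is the oxygen. On that mistaken premise, the main orbital interaction should run from C1 into C2, and C1-C2 should be the short contact at the transition state. The forecaster likewise mistook O7 for the less nucleophilic end, though it is the more nucleophilic one, and reasoned that the electron-withdrawing group on C6 would keep the O7-C6 contact long. The forecaster inferred its figure for the barrier from the activated alkene and the open methylene end of the dipole. Strong polarization should put the transition state early, with the ring still open.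

On to the calculation, beginning with the carbon-carbon contact. The optimised saddle point has C1-C2 at 2.03 Å at the transition state. The forecast of 2.15 Å for C1-C2 turned out 0.12 Å too long, which counts as a hit.

The carbon-oxygen contact on the other side of the ring stands at O7-C6 at 2.34 Å. The forecast of 2.45 Å for O7-C6 turned out 0.11 Å too long, which counts as a hit.

For scale, the path closes with C1-C2 at 1.54 Å at the product end of the path and O7-C6 at 1.44 Å.

For the bonds themselves, charges are IAO charges and bond orders are Wiberg bond orders in the IAO basis, at B3LYP-D3(BJ)/def2-SVP. The optimised structure holds a C1-C2 bond order of 0.47 at the transition state and an O7-C6 bond order of 0.24. The bonds already present in the partners stand at a C1-N5 bond order of 1.32, a C2-C6 bond order of 1.46 and an N5-O7 bond order of 1.28. Counted along the path, C1-C2 has made 47% of its change in bond order, and O7-C6 has made 26% of its change in bond order. The two forming bonds have made 37% of their change in bond order on average. On the position of the saddle point, the blind forecast that the transition state would be early holds: the saddle point is early.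

Now the energies. Unless the sentence names something else, read every energy as electronic energy at ωB97X-D/def2-TZVP on geometries from B3LYP-D3(BJ)/def2-SVP in the gas phase and every barrier as measured from the separated molecules.

The split into distortion and interaction opens this part: the 13.6 kcal/mol of electronic energy to distort partner A, the 9.2 kcal/mol of electronic energy to distort partner B and the electronic interaction energy of -20.7 kcal/mol between them add up to the barrier of 2.1 kcal/mol in electronic energy above the separated molecules at B3LYP-D3(BJ)/def2-SVP in the gas phase.

The whole step comes to a -29.1 kcal/mol reaction energy in electronic energy between the separate, relaxed molecules of the two sides at ωB97X-D/def2-TZVP//B3LYP-D3(BJ)/def2-SVP in the gas phase.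

Last energy, the climb itself: the calculation gives a barrier of 9.4 kcal/mol in electronic energy above the separated molecules at ωB97X-D/def2-TZVP//B3LYP-D3(BJ)/def2-SVP in the gas phase. The blind forecast of 12.5 kcal/mol for the barrier in electronic energy above the separated molecules at ωB97X-D/def2-TZVP//B3LYP-D3(BJ)/def2-SVP in the gas phase turned out 3.1 kcal/mol too high.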